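`FC(F)C[C:1](CC(F)F)=[O+:9][O-:7].C[OH:2]`

Three bonds are at stake, C1-O2, O7-H2 and O2-H2, and they stand in the reaction as drawn: `FC(F)C[C:1](CC(F)F)=[O+:9][O-:7].C[OH:2]>>C[O:2][C:1](CC(F)F)(CC(F)F)[O:9][OH:7]`. The step drawn here, read from left to right, is an addition of the O-H bond of a single water or alcohol molecule across a carbonyl oxide, computed in the gas phase.

The left side holds two separate molecules. One is the carbonyl oxide `[O-:7][O+:9]=[C:1](CC(F)F)CC(F)F`, an overall neutral molecule drawn with two formal charges, the positive one on O9 and the negative one on the terminal oxygen, O7. The bond C1-O9 is drawn double there. The reacting carbon, C1, has three attachments in this molecule, and two of them are identical chains: each is a methylene group ending in a carbon that bears two fluorine atoms and one hydrogen. The other molecule is methanol, `C[OH:2]`, in which O2 bears a methyl group and H2.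

The right side holds a single molecule, `C[O:2][C:1](CC(F)F)(CC(F)F)[O:9][OH:7]`. In it C1-O2 forms, joining the methanol oxygen to the reacting carbon, which now has four attachments. O2-H2 breaks, and O7-H2 forms in the same step, placing H2 on the terminal oxygen. C1-O9 drops to a single bond. The product is drawn with no formal charges, and C1 carries the methoxy group on O2 and a hydroperoxy group whose oxygens are O9 and O7.

In this class two molecules become one; geometries, harmonic frequencies and energies are all computed at B3LYP-D3(BJ)/def2-SVP in the gas phase; both reaction energies are differences between the separate, relaxed molecules of the two sides, product side less reactant side; free energies are for ideal gases at 298.15 K, each species at 1 atm. The electronic reaction energy of this step, -46.4 kcal/mol, becomes -30.6 kcal/mol in free energy: the correction amounts to +15.8 kcal/mol. +13.3 kcal/mol is the entropy term by itself: two freely moving molecules have become one, which trades translation and rotation for vibration; the remaining +2.5 kcal/mol of the correction comes from zero-point energy and thermal enthalpy. Leaving the class aside and counting all 22,021 computed steps in which two molecules become one, none larger than 28 non-hydrogen atoms, the corrections centre on a median of +18.1 kcal/mol, with four in five between +16.1 kcal/mol and +19.7 kcal/mol; where no class is known, add 18.1 kcal/mol to the electronic reaction energy and keep a margin of 2.0 kcal/mol. That count is mostly of cycloadditions, though, and a whole class of any kind can lie outside its margin, often at about 15 kcal/mol. Within the class, over 95 counted steps, the correction has its median at +15.4 kcal/mol; +13.6 kcal/mol to +16.6 kcal/mol holds four of five; the step told here stands inside that range. To estimate the reaction energy in free energy of a further step of this class, add 15.4 kcal/mol to its electronic reaction energy and allow 1.8 kcal/mol (how far that range reaches from its median); both margins are on the correction between the two kinds of energy, neither on the level's own error. This step by the coarser rule: -28.3 kcal/mol, against -30.6 kcal/mol from the calculation, a gap of 2.3 kcal/mol, outside that rule's margin of 2.0 kcal/mol. The class's rule, worked likewise: -46.4 kcal/mol plus 15.4 kcal/mol gives -31.0 kcal/mol, 0.4 kcal/mol from the computed -30.6 kcal/mol, inside the class's margin of 1.8 kcal/mol; here the class's rule comes nearer.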